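Let us start with what the drawing gives us. Here is the azide, `Fc1cccc([N:6]=[N+:3]=[N-:9])c1`, and here is the alkene, `C[C:1](C)=[CH:7][N+](=O)[O-]`. On the azide, N6 carries the fluorophenyl ring, N3 stands in the middle of the chain, and N9 is the bare end. On the alkene, C1 carries two methyl groups, and C7 carries the nitro group and one hydrogen.

Either end of the azide can meet either end of the alkene, and that gives us a fork. Let us write the first branch on the board: `Fc1cccc([N:6]=[N+:3]=[N-:9])c1.C[C:1](C)=[CH:7][N+](=O)[O-]>>C[C:1]1(C)[N:9]=[N:3][N:6](c2cccc(F)c2)[C@@H:7]1[N+](=O)[O-]`. Here N6-C7 forms and N9-C1 forms, and we call this the nitro-bearing carbon at substituted nitrogen path. The second branch pairs the atoms the other way round: `Fc1cccc([N:6]=[N+:3]=[N-:9])c1.C[C:1](C)=[CH:7][N+](=O)[O-]>>C[C:1]1(C)[N:6](c2cccc(F)c2)[N:3]=[N:9][C@H:7]1[N+](=O)[O-]`. Here N6-C1 forms and N9-C7 forms, and we call this the nitro-bearing carbon at terminal nitrogen path. In both products we count a ring of five atoms, three nitrogens and two carbons, and C1-C7 and N3-N6 each drop to a single bond. In the second product, N6 and its aryl ring are bonded directly to C1 and its two methyl groups.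

What would one expect from these structures alone? The forecaster mistook N9 for the better nucleophile of the two azide ends, which is in fact the substituted nitrogen, N6. It reasoned that the nitro group would leave C1 as the electrophilic site of the alkene. From its mistaken view of the azide, the forecaster judged that N9 and C1 should be the matched pair. The forecaster argued that the first branch should also keep the aryl ring and the two methyl groups apart. The forecaster expected that the nitro-bearing carbon at substituted nitrogen path would have the lower barrier and that the two arguments would give a clear gap.

What follows is electronic energy at ωB97M-V/def2-TZVP on geometries from B3LYP-D3(BJ)/def2-SVP in the gas phase, with each barrier counted from the separated molecules, wherever nothing else is named. The blind forecast that the nitro-bearing carbon at substituted nitrogen path would have the lower barrier does not hold: the barrier in electronic energy above the separated molecules at ωB97M-V/def2-TZVP//B3LYP-D3(BJ)/def2-SVP in the gas phase on the nitro-bearing carbon at terminal nitrogen path, 18.6 kcal/mol, is lower than that on the nitro-bearing carbon at substituted nitrogen path, 20.5 kcal/mol. As to the size of the gap, the blind forecast of 4.0 kcal/mol for the gap by which the nitro-bearing carbon at substituted nitrogen path would lie below the other, both barriers taken in electronic energy above the separated molecules at ωB97M-V/def2-TZVP//B3LYP-D3(BJ)/def2-SVP in the gas phase, came out 5.9 kcal/mol too large.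

On the board we now write the gap between the two saddle points: the barrier in electronic energy above the separated molecules at ωB97M-V/def2-TZVP//B3LYP-D3(BJ)/def2-SVP in the gas phase of the nitro-bearing carbon at substituted nitrogen path lies 1.9 kcal/mol above that of the nitro-bearing carbon at terminal nitrogen path. The nitro-bearing carbon at terminal nitrogen path is favoured over the nitro-bearing carbon at substituted nitrogen path, of the paths computed.

Now we ask what sets the two transition states apart, one question at a time. By bond order is meant the Wiberg bond order in the IAO basis, by charge the IAO charge, at B3LYP-D3(BJ)/def2-SVP. How far have the forming bonds come? The transition state is early in both paths. Taking the forming bonds as a pair, the mean share of their change in bond order that the two forming bonds have made at the transition state of the nitro-bearing carbon at terminal nitrogen path, 37%, and that at the transition state of the nitro-bearing carbon at substituted nitrogen path, 38%, are about the same. How evenly do the two bonds share the change? The synchronicity at the transition state of the nitro-bearing carbon at terminal nitrogen path, 0.99, is larger than that at the transition state of the nitro-bearing carbon at substituted nitrogen path, 0.83. Staying with one branch, N6-C1 and N9-C7 are about equally far along at the transition state of the nitro-bearing carbon at terminal nitrogen path.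

Next come the charges on the reacting atoms. The charge on N6 at the transition state of the nitro-bearing carbon at substituted nitrogen path, -0.16 e, is more positive than that at the transition state of the nitro-bearing carbon at terminal nitrogen path, -0.19 e. At the bare end of the azide we find N9 with a charge of -0.13 e at the transition state of the nitro-bearing carbon at terminal nitrogen path, beside N9 with a charge of -0.15 e at the transition state of the nitro-bearing carbon at substituted nitrogen path. At the carbon with the two methyl groups we find C1 with a charge of 0.09 e at the transition state of the nitro-bearing carbon at terminal nitrogen path, beside C1 with a charge of 0.06 e at the transition state of the nitro-bearing carbon at substituted nitrogen path.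

Then we look past the saddle points to the two products. The reaction energy in electronic energy between the separate, relaxed molecules of the two sides at ωB97M-V/def2-TZVP//B3LYP-D3(BJ)/def2-SVP in the gas phase on the nitro-bearing carbon at terminal nitrogen path, -26.4 kcal/mol, is higher than that on the nitro-bearing carbon at substituted nitrogen path, -33.7 kcal/mol. We close on the method that supplied the geometries: the barrier in electronic energy above the separated molecules at B3LYP-D3(BJ)/def2-SVP in the gas phase on the nitro-bearing carbon at terminal nitrogen path, 13.5 kcal/mol, and that on the nitro-bearing carbon at substituted nitrogen path, 14.4 kcal/mol, are about the same.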